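Which bonds change in `[H]/[N:1]=[N:7]/[CH:8](C)[CH:3]=O>>C/[CH:8]=[N:7]/[NH:1][CH:3]=O`, and how high is the barrier of this step?

The bonds change in a ring of four reacting atoms at the saddle point: N1, N7, C8 and C3. A class here gathers steps in which the same bonds change; in this step a carbon-nitrogen bond forms, a carbon-carbon bond breaks, a carbon-nitrogen single bond becomes a double bond and a nitrogen-nitrogen double bond becomes a single bond; its fellow members are steps that start from one molecule, from a public data set, recomputed here. In the steps of one class the same bonds change and the same ones share an atom; the members have at most 10 non-hydrogen atoms.

The reactant is an open chain. N1 stands at one end: it carries one hydrogen and a double bond to N7. N7 has a single bond to C8. C8 bears a methyl group and a hydrogen, and it is also joined to C3. C3 is an aldehyde carbon, with its own hydrogen and a double bond to oxygen. At C3, C8-C3 breaks and C3-N1 forms. Between the nitrogens, N7-N1 drops to a single bond, and on the other side of N7, C8-N7 rises to a double bond. In the product, C3 with its hydrogen and oxygen is a formyl group on N1, N1 has a hydrogen and single bonds to C3 and N7, and C8 carries the methyl group, one hydrogen and its new double bond to N7.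

The two barriers told here count from the minimum at the reactant end of the path; in this class one molecule passes through the saddle point; all at B3LYP-D3(BJ)/def2-SVP in the gas phase, the geometries and harmonic frequencies too. The energy that vibrations keep at absolute zero, the zero-point energy, differs between starting point and saddle point: that difference is added to the electronic barrier. This step has an electronic barrier of 50.7 kcal/mol; with zero-point energy it stands at 48.5 kcal/mol: a correction of -2.2 kcal/mol. 31 of this class's steps give a median correction of -2.1 kcal/mol; their middle four fifths span -2.9 kcal/mol to -1.4 kcal/mol; the step told here lies inside that range. With only the electronic barrier of a further step in hand: take off 2.1 kcal/mol, keep 0.8 kcal/mol as margin; at least four of five counted steps lay inside. The rule's answer for this step is 48.6 kcal/mol, the calculated barrier 48.5 kcal/mol; they part by 0.1 kcal/mol: inside the margin.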